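A: The bonds to name in `CC1(C)OC(C2(C(O1)=O)[C@H](CC(C[C@H]2c1[c:1]c(c(OC)cc1)OC[CH:5]=[CH2:4])=O)c1c(OC)cccc1)=O>>C1Oc2c(OC)ccc([c:1]2[C@@H:5]1[CH2:4])[C@@H]1CC(C[C@H](c2ccccc2OC)C12C(=O)OC(C)(C)OC2=O)=O` are few. C5-C1 has to form, and nothing is drawn as breaking. C4-C5 becomes a single bond.

B: Where do those atoms sit?

A: C1 is a ring carbon of the aryl group, flanked by the carbon that bears the allyl ether oxygen and the carbon joined to the six-membered ketone ring. C5 is the inner alkene carbon of the allyl group, and C4 is its terminal methylene.

B: And what does the drawn product look like around them?

A: C1 and C5 share a ring with the ether oxygen, and C4 hangs outside that ring as a radical carbon. The step is a closure of a five-membered ring by an aryl radical onto an allyl group.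

B: At the transition state, how far apart are C5 and C1, and how much has the double bond stretched?

A: The saddle point has C5-C1 measuring 2.32 Å in the transition structure, beside a C4-C5 distance of 1.35 Å in the transition state. Set next to those stand C4-C5 measuring 1.32 Å at the start of the path and C4-C5 measuring 1.49 Å at the path's product end. The ring bond there shows C5-C1 at 1.54 Å at the path's end.

B: How high does the barrier lie, then, and what is the reaction energy?

A: For the energies, numbers mean gas-phase free energy (low modes after Grimme, 1 atm and 298 K), counted from the minimum at the start of the path. Behind both geometries and energies stands OrbMol v2, a neural network potential. The ring closure faces a 3.8 kcal/mol barrier. The step comes out with a -28.2 kcal/mol reaction energy from start to end of the path. The path was followed from one starting conformer. The potential approximates ωB97M-V with def2-TZVPD.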